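In the reaction `[H]/N=[CH:9]\[CH2:2]C/[C:1](O)=[N:4]\[H]>>[H]/N=[CH:9]\[NH:4][C:1]1(O)C[CH2:2]1`, C1 carries a hydroxyl group and a double bond to N4, which bears one hydrogen, and C9 is the carbon of a second carbon-nitrogen double bond, to an unlabelled nitrogen with its own hydrogen. This step is classed by the bonds that change in it: a carbon-carbon bond forms, a carbon-nitrogen bond forms, a carbon-carbon bond breaks and a carbon-nitrogen double bond becomes a single bond; the other members are steps that start from one molecule, taken from a public data set and computed anew, that share this pattern. The sorting looks at the changing bonds and at which of them share an atom, at nothing beyond in the molecule; the members hold up to 10 non-hydrogen atoms. The reactant is an open chain of four carbons with a nitrogen at each end: C9, then the methylene carbon C2, then an unlabelled methylene carbon, then C1. C2 is bonded to C9 on one side and to the unlabelled carbon on the other. The C2-C9 bond breaks, and C2-C1 forms as a new bond. N4 gains a new bond to C9, and C1-N4 drops to a single bond. At the saddle point the reacting atoms C1, C2, C9 and N4 form a ring of four atoms. The product holds a ring of three carbons: C1, C2 and the unlabelled methylene carbon. C1 is a ring carbon bearing the hydroxyl group and N4, and N4 links C1 to C9, where C9 bears N4 in place of C2. In this class one molecule passes through the saddle point; its barriers here are measured from the minimum at the reactant end of the path, at B3LYP-D3(BJ)/def2-SVP, gas phase, on that level's own geometries and harmonic frequencies. At absolute zero the vibrations still hold energy, the zero-point energy; its change up to the saddle point corrects the electronic barrier. -3.3 kcal/mol: that is the correction of this step, whose barrier is 93.4 kcal/mol in electronic energy and 90.1 kcal/mol with zero-point energy. 99 steps of the class are counted: their median correction is -2.4 kcal/mol, and four of five run from -3.3 kcal/mol to -1.5 kcal/mol; this step's correction lies at the lower end of that range. To estimate a further step of this class, take 2.4 kcal/mol off its electronic barrier and expect to be within 0.9 kcal/mol, as for at least four in five counted steps. Here: 91.0 kcal/mol with the median correction, 90.1 kcal/mol by the calculation: 0.9 kcal/mol apart, inside the margin.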